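At the reactant end of the path, before any bond has started to change, two molecules stand as separate partners, and the whole step can be read from its drawing: `C[N:1]=[C:10]=[N:8]C(F)(F)F.C[C:9](=[O:5])[OH:4]>>C/[N:1]=[C:10](/[NH:8]C(F)(F)F)[O:5][C:9](C)=[O:4]`. As drawn, from left to right, this step is an addition of a carboxylic acid to a carbodiimide over a ring of six, giving the O-acylisourea.

Take the carbodiimide, `C[N:1]=[C:10]=[N:8]C(F)(F)F`, apart. Its central carbon, C10, carries no hydrogen and no carbon group. It is joined by one double bond to N1 and by another double bond to N8. The two nitrogens bear different groups: N1 bears a methyl group and N8 bears a trifluoromethyl group. The acid, `C[C:9](=[O:5])[OH:4]`, is acetic acid. Its carboxyl carbon, C9, bears a methyl group, is double-bonded to O5 and single-bonded to O4, and O4 bears the hydrogen H4.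

Now for the bonds that must change. Two bonds form and one breaks. O4-H4 breaks, and H4 goes to the nitrogen with the trifluoromethyl group, where N8-H4 forms. The bond that joins the two molecules is C10-O5, and it starts from the carbonyl oxygen of the acid, O5, and from neither the methyl-bearing nitrogen nor O4. So each oxygen of the acid has its own job: O5 takes up C10, and O4 gives up H4.

The drawn bonds around these atoms change with them. N8-C10 drops to a single bond. O5-C9 drops to a single bond. C9-O4 rises to a double bond. The two oxygens therefore swap roles: O4 is the carbonyl oxygen of the product, and O5 is the oxygen that links the acetyl group to C10.

That gives the product, `C/[N:1]=[C:10](/[NH:8]C(F)(F)F)[O:5][C:9](C)=[O:4]`. Here C10 bears three neighbours, all of them heteroatoms: N1 through a double bond as drawn, N8 through a single bond and O5 through a single bond. N8 now bears the former H4 next to its trifluoromethyl group. N1 still bears its methyl group, and C9 still bears its methyl group.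

Energies are electronic, at B3LYP-D3(BJ)/def2-SVP in the gas phase, counted from the complex of the two partners; how far a bond has come means the share made of its change in Wiberg bond order between the path's two ends. 16.3 kcal/mol up to the saddle point, -3.8 kcal/mol from end to end of the path. The saddle point in numbers: N8-H4 1.30 Å (bond order 0.41), C10-O5 1.86 Å (bond order 0.39) and O4-H4 1.17 Å (bond order 0.45). At the saddle point the three forming and breaking bonds have come 43% of their way on the mean; its class, 47 steps computed alike, has a median of 48%, with eight of ten from 43% to 51%: this step lies at the lower edge of that span, within a point of its end. Up to a reaction energy of -5.9 kcal/mol, their median, these steps make up the more downhill half, with saddle points at a median of 47%; the other half at 50%: in this class the bonds have come less far at the saddle points of the more downhill steps; this step is of the less downhill half. Taken class by class, 167 classes computed alike: the classes' saddle points lie at a median of 26% in the third with the most downhill median reaction energies (-107.9 kcal/mol to -35.0 kcal/mol), 39% in the middle third, 51% in the third at the uphill end (-7.8 kcal/mol to +38.4 kcal/mol); this step's class, at -5.9 kcal/mol, belongs to the last third; for related steps textbooks know this direction, the more downhill the earlier the saddle point, as the Hammond postulate. Within 5 points of the median of this step's class: there lie eight of ten or more of its steps, and so much a next step of the class has to allow for; less far the more downhill that next step is.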